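Let us read this one straight off the drawing. The reactant is `N/C(O)=C(\N)CO`, and with labels on the reacting atoms it is `N/[C:4]([OH:7])=[C:8](\N)[CH2:9]O`. What sits where? C4 carries an amino group and the hydroxyl oxygen O7, and O7 bears the hydrogen H7. C4 is joined by a double bond to C8, which carries an amino group of its own. C8 is joined to C9, a carbon that holds a hydroxyl group and the hydrogen H9.

Now look at the products, `N[C:4](=[O:7])/[C:8](N)=[CH:9]/O` and `[H][H]`. Two hydrogens have left as a molecule of their own. O7-H7 breaks and C9-H9 breaks, while H7-H9 forms. What does the skeleton do in answer? C4-O7 rises to a double bond, C4-C8 drops to a single bond, and C9-C8 rises to a double bond. Count the atoms that take part: H7, O7, C4, C8, C9 and H9. At the transition state these reacting atoms form a ring of six atoms.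

That leaves you with questions which the drawing cannot settle. Where on the path does the transition state lie? Do the bonds change in one go or in separate stages? How high is the climb?

Two conventions, and then we walk the path. On words: by bond order is meant the Wiberg bond order in the IAO basis. On energies: barriers are counted from the minimum at the reactant end of the path; unless something else is named they are given in electronic energy, in the gas phase, at B3LYP-D3(BJ)/def2-SVP.

Start at the reactant end and keep your eye on three things: the gap between the two hydrogens, and the two bonds that still hold them. The calculation finds that at 2% of the stretch of the path in which the bonds change the electronic energy at B3LYP-D3(BJ)/def2-SVP in the gas phase is 9.1 kcal/mol above the minimum at the reactant end of the path, with H7-H9 at 1.48 Å (bond order 0.04), C9-H9 at 1.15 Å (0.87), O7-H7 at 0.98 Å (0.79).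

Now to the top. Where is it? In the computed path, the transition state lies at 41% of the stretch of the path in which the bonds change. How does that place it among the bond changes? Here judged by how far the bond changes have come, the transition state is central. And the height? The path's own level yields a barrier of 32.0 kcal/mol in electronic energy above the minimum at the reactant end of the path at B3LYP-D3(BJ)/def2-SVP in the gas phase. A second energy on the same geometry comes out as a barrier of 40.4 kcal/mol in electronic energy above the minimum at the reactant end of the path at ωB97M-V/def2-TZVP//B3LYP-D3(BJ)/def2-SVP in the gas phase.

What about stages? You have three bonds to hydrogen in play and three bonds of the skeleton changing their order, so the question is a fair one. The answer is that along the path the bonds change in one stage.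

You can also ask of each of the three bonds to hydrogen where its own midpoint falls. For the carbon end, C9-H9 is half changed at 35% of the stretch of the path in which the bonds change. For the oxygen end, O7-H7 is half changed at 40% of that stretch. For the bond between the two hydrogens, H7-H9 is half changed at 44% of that stretch.

Last, go past the top toward the product end and look at the same three distances again. Ask yourself what the hydrogen pair looks like, and what is left of its ties to C9 and O7. On the product side, at 74% of the stretch of the path in which the bonds change the electronic energy at B3LYP-D3(BJ)/def2-SVP in the gas phase is 18.1 kcal/mol above the minimum at the reactant end of the path, with H7-H9 at 0.79 Å (bond order 0.83), C9-H9 at 1.98 Å (0.07), O7-H7 at 1.60 Å (0.12).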